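Notes to self, for later, on this step: `CO/[CH:7]=[CH:2]/[CH:3]=[CH:10]\[CH:1]=[CH:11]/[CH2:4]C(F)(F)F>>CO[CH2:7]\[CH:2]=[CH:3]/[CH:10]=[CH:1]\[CH:11]=[CH:4]/C(F)(F)F`.

The forecaster thought that H4 would have to cross from one face of the triene to the other. It reasoned that the coiled chain could manage this only by twisting. That twisting should set the intrinsic barrier, and the partial loss of conjugation in the cyclic array should add to it.

Now the drawing itself. C4 is the saturated end of the chain and carries H4 and the trifluoromethyl group. C7 is the other end and carries the methoxy group. Between them run C2, C3, C10, C1 and C11. In the reactant as drawn, the double bonds are C7-C2, C3-C10 and C1-C11. In the product as drawn, they are C2-C3, C10-C1 and C11-C4. H4-C7 forms and H4-C4 breaks.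

The forecaster reasoned that the trifluoromethyl group on C4 would make H4 acidic, so that it could leave with some protic character. It argued, mistakenly, that the methoxy group would make C7 electron-rich and willing to take up that hydrogen; in a vinyl ether the electron-rich carbon is the far one, here C2. On that premise it concluded that both groups would pull the same way and would bring the barrier below that of an unsubstituted triene. On the product side, the forecaster expected two effects to roughly cancel: the trifluoromethyl group would end up on a conjugated carbon, and the methoxy group would lose its vinyl ether conjugation. The forecaster inferred that a step close to thermoneutral should have H4 almost midway between the two carbons. The forecaster judged that the forming bond to C7 would be marginally longer than the breaking bond to C4. It expected both to be well stretched beyond a normal carbon-hydrogen bond. The forecaster concluded that the transition state would be central.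

The step drawn here, read from left to right, is a [1,7]-sigmatropic hydrogen shift.

The path has a single stage.

Time for the energies, and one convention to keep in mind: energies are given in electronic energy at PBE0-D3(BJ)/def2-SVP//B3LYP-D3(BJ)/def2-SVP in the gas phase, unless something else is named, and a barrier is counted from the reactant at its lowest located minimum. How high is the climb? The calculation gives a 33.0 kcal/mol barrier in electronic energy above the reactant at its lowest located minimum at PBE0-D3(BJ)/def2-SVP//B3LYP-D3(BJ)/def2-SVP in the gas phase.

The blind forecast of 23.0 kcal/mol for the barrier in electronic energy above the reactant at its lowest located minimum at PBE0-D3(BJ)/def2-SVP//B3LYP-D3(BJ)/def2-SVP in the gas phase came out 10.0 kcal/mol too low.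

The energy of the step itself comes to a reaction energy of 13.0 kcal/mol in electronic energy between the separate, relaxed molecules of the two sides at PBE0-D3(BJ)/def2-SVP//B3LYP-D3(BJ)/def2-SVP in the gas phase. At this level, the step is more uphill than the near-thermoneutral one that the forecaster expected.

Where does H4 sit at the saddle point? Start on the side it leaves, with an H4-C4 distance of 1.10 Å at the reactant end of the path. The optimised saddle point has an H4-C4 distance of 1.47 Å at the transition state.

The forecast of 1.40 Å for H4-C4 came out 0.07 Å too short, which counts as a hit.

On the side it arrives at, the same structure has an H4-C7 distance of 1.29 Å.

The forecast of 1.43 Å for H4-C7 came out 0.14 Å too long.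

The product end of the path has an H4-C7 distance of 1.11 Å at the product end of the path.

One more convention for the next part: charges are IAO charges and bond orders are Wiberg bond orders in the IAO basis, at B3LYP-D3(BJ)/def2-SVP. The two bonds to the moving hydrogen show H4-C7 with a bond order of 0.54 at the transition state and H4-C4 with a bond order of 0.35. What about the chain? It shows C4-C11 with a bond order of 1.37, C1-C10 with a bond order of 1.45 and C3-C2 with a bond order of 1.52. It also shows C11-C1 with a bond order of 1.42, C10-C3 with a bond order of 1.37 and C2-C7 with a bond order of 1.23.

Back to the hydrogen, bond by bond: H4-C7 stands at 59% of its change in bond order, and H4-C4 stands at 63% of its change in bond order. For the pair, the two forming and breaking bonds have made 61% of their change in bond order on average.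

The blind forecast that the transition state would be central does not hold: this is a late transition state. This step's barrier is better taken from ωB97M-V/def2-TZVP, which on the same geometries gives 41.4 kcal/mol.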